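`COC(=O)[N-:7]/[N+:3](C)=[N:6]/C.C[CH:8]=[CH2:2]>>COC(=O)[N:7]1[N:3](C)[N:6](C)[CH2:2][C@@H:8]1C`

`COC(=O)C[N-:7]/[N+:3](C)=[N:6]/C.C[CH:8]=[CH2:2]>>COC(=O)C[N:7]1[N:3](C)[N:6](C)[CH2:2][C@@H:8]1C`

The two reactions shown share their class: either one, taken from left to right as drawn, is a 1,3-dipolar cycloaddition of an azimine to an alkene.

The single change between the two structures is the group on N7: methoxycarbonyl in the methoxycarbonyl member, (methoxycarbonyl)methyl in the (methoxycarbonyl)methyl member. The left-hand side of each reaction holds two separate molecules. One is an azimine, whose chain N7, N3, N6 has a formal negative charge on N7, a formal positive charge on N3 and a double bond between N3 and N6. The other is propene, with its double bond between C2 and C8, and C8 bears the methyl group. The right-hand side holds one molecule, with a five-membered ring of N7, N3, N6, C2 and C8 and no formal charges. This ring has two new bonds, N6-C2 and N7-C8. N6-N3 drops to a single bond, and C2-C8 drops to a single bond. On both sides the changed group stands on N7, an atom of the new N7-C8 bond. In the methoxycarbonyl member the carbonyl carbon of the ester group is bonded directly to N7. In the (methoxycarbonyl)methyl member a methylene carbon is bonded to N7, and the carbonyl carbon is bonded to that methylene carbon.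

One definition serves both members: right-hand side less left-hand side, taken between the separate, relaxed molecules of the two sides; at neither level is a structure relaxed again: reactants and products stand as optimised at B3LYP-D3(BJ)/def2-SVP; what is compared throughout is the electronic reaction energy in the gas phase; reaction energies are ranked with their signs, the more negative being the lower, and not ranked at 1.0 kcal/mol or less apart. For the reaction energy at B3LYP/def2-SVP the calculation returns -32.7 kcal/mol for the methoxycarbonyl member and -23.7 kcal/mol for the (methoxycarbonyl)methyl member; the methoxycarbonyl member's reaction energy is the lower of the two, by 9.0 kcal/mol. At B3LYP-D3(BJ)/def2-SVP, -40.7 kcal/mol is computed as the reaction energy of the methoxycarbonyl member, -32.5 kcal/mol as that of the (methoxycarbonyl)methyl member; the methoxycarbonyl member's reaction energy is the lower of the two, by 8.2 kcal/mol. On paper, the (methoxycarbonyl)methyl member's reaction forwards and the methoxycarbonyl member's backwards add up to an exchange, whose energy is the (methoxycarbonyl)methyl member's reaction energy less the methoxycarbonyl member's. Putting B3LYP-D3(BJ)/def2-SVP in place of B3LYP/def2-SVP shifts the methoxycarbonyl member's reaction energy by -8.0 kcal/mol and the (methoxycarbonyl)methyl member's by -8.8 kcal/mol; that takes the difference from +9.0 kcal/mol to +8.2 kcal/mol: a change of 0.8 kcal/mol. Within the class (300 counted pairs from 222 reactions), signs aside, the median is 9.4 kcal/mol for a reaction energy's shift and 0.5 kcal/mol for a difference's change, and 1.1 kcal/mol bounds the change in eight pairs out of ten; a lower member can be named at B3LYP/def2-SVP in 228 pairs: at B3LYP-D3(BJ)/def2-SVP the same member is lower in 213, the other in none, and the call is too close in 15; this pair was itself counted for the class. On a further pair from this class, take the difference as it stands at B3LYP/def2-SVP and use that value at B3LYP-D3(BJ)/def2-SVP: eight pairs out of ten stay within 1.1 kcal/mol; the lower member stays the lower in 213 of 228 pairs that can be ranked; for a single reaction energy the median shift is 9.4 kcal/mol: at least twice a difference's 0.5 kcal/mol; agreement between the two settings is counted; the accuracy of either level is a separate matter. Held against that rule, this pair's difference changes by 0.8 kcal/mol, within the rule's 1.1 kcal/mol; and the methoxycarbonyl member keeps the lower reaction energy from B3LYP/def2-SVP to B3LYP-D3(BJ)/def2-SVP.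

How often such an estimate holds was counted on some computed cases of the class; for further cases it may hold less often.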